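What would you think on seeing `O/[CH:1]=[CH:6]\[OH:7]` next to `CN(C)[C:2](O)=[O:4]`, with `CN(C)[C:2](O)([OH:4])[CH:1](O)[CH:6]=[O:7]` as the one product? The forecaster thought of the carbonyl carbon as a poor partner for attack. It reasoned that the dimethylamino group and the hydroxyl group on that carbon both feed into the carbonyl, and that this stabilisation would be given up when the carbon becomes tetrahedral. The forecaster expected the barrier to be raised by that loss. It also argued that the enol partner should be a willing nucleophile, and that counting from the two separate molecules would bring the barrier down somewhat. From those two pulls the forecaster guessed its barrier.

And the proton? The forecaster reasoned that the carbonyl oxygen must take up the proton before the carbon is ready for attack. It expected the proton to sit mostly on its new oxygen at the saddle point, with the old oxygen-hydrogen bond stretched. The forecaster concluded that the transition state should be late, since it also thought the product side would offer no gain in energy.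

Now read the structures yourself. C2-C1 forms and O4-H7 forms, while O7-H7 breaks. In the drawings C1-C6 drops to a single bond, C6-O7 rises to a double bond and C2-O4 drops to a single bond. The reacting atoms form a ring of six atoms at the transition state.

The RGD1 data set reports no path followed from this saddle point at a DFT level; it assigned the saddle point to this reaction with a trained classifier. The saddle point and the energies are the set's: electronic energies at B3LYP-D3/TZVP in the gas phase, each side as the set optimised it, each molecule on its own. Ours, at B3LYP-D3(BJ)/def2-SVP on the set's geometries, are the bond orders (Wiberg, IAO basis) and the IAO charges.

Where is the proton at the saddle point? The optimised structure has an O4-H7 distance of 1.01 Å at the transition state. On that new bond to hydrogen: the forecast of 1.05 Å for O4-H7 came out 0.04 Å too long, which counts as a hit. On the other side of H7 the geometry shows an O7-H7 distance of 1.64 Å. The forecast of 1.50 Å for O7-H7 came out 0.14 Å too short, which counts as a hit.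

What about the carbon-carbon contact? The same structure has a C2-C1 distance of 2.17 Å, and the bond-order analysis assigns it a bond order of 0.36 for C2-C1.

How high is the climb? The calculation finds a 20.7 kcal/mol barrier above the separate reactants. As for that energy, the blind forecast of 25.0 kcal/mol for the barrier came out 4.3 kcal/mol too high. Between the two sides the data set has a 1.5 kcal/mol reaction energy. For the way back you find a reverse barrier above the product that comes to 19.3 kcal/mol.

How far has each bond come? For the two bonds to hydrogen, O4-H7 has made 86% of its change in bond order at the transition state, and O7-H7 has made 86% of its change in bond order. For the carbon-carbon bond, C2-C1 has made 42% of its change in bond order. Over all three, on average the three forming and breaking bonds stand at 71% of their change in bond order. That brings you to the look of the saddle point, where the blind forecast that the transition state would be late holds: this is a late transition state.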